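We start with what sits on the atoms of the reactant, `CO[C:11]1=[CH:2][C@@:8]2(C)[CH:4]=[CH:5][C@@H:10]1[C:1](=O)[O:7]2`. C8 carries a methyl group and O7. C10 carries one hydrogen and the carbonyl carbon C1. C11, the neighbour of C10, carries a methoxy group and is doubly bonded to C2. On the board the whole step is `CO[C:11]1=[CH:2][C@@:8]2(C)[CH:4]=[CH:5][C@@H:10]1[C:1](=O)[O:7]2>>CO[c:11]1[cH:10][cH:5][cH:4][c:8](C)[cH:2]1.O=[C:1]=[O:7]`. The step drawn here, read from left to right, is a retro-Diels-Alder loss of carbon dioxide from the bicyclic adduct of a 2-pyrone and an alkyne. Two bonds break, C10-C1 and C8-O7. The six-membered carbon ring of the reactant ends up as a benzene ring carrying a methoxy group and a methyl group.

What should we expect from these structures alone? Stretching C8-O7 should build positive character at C8, and that charge should be relayed through C2 onto C11, the carbon with the methoxy group. The forecaster reasoned that C10-C1 would have no such polar help and that it would be the stronger bond. The forecaster concluded that C8-O7 would lengthen ahead of C10-C1, on a single path with one transition state and no intermediate. The forecaster argued that the carbonyl bridge would have to distort and that the gain from the benzene ring would come only at a late stage. It reasoned that the methoxy group should lower the barrier. The forecaster reasoned that a strongly downhill step would place the transition state before the midpoint for C10-C1. It thought that C8-O7 would already be stretched there, and it judged the transition state to be central.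

Let us now walk the path from the reactant end. The level is B3LYP-D3(BJ)/def2-SVP in the gas phase, the energies are given in electronic energy and a barrier is counted from the minimum at the reactant end of the path, unless something else is named. The bond orders are of Wiberg's kind, in the IAO basis and the charges are IAO charges.

Where does the transition state lie? The transition state lies at 33% of the stretch of the path in which the bonds change. We put the pen on C10-C1 and C8-O7 at that spot: 33% into the stretch of the path in which the bonds change, the electronic energy at B3LYP-D3(BJ)/def2-SVP in the gas phase stands at 10.5 kcal/mol above the minimum at the reactant end of the path; C10-C1 is 1.70 Å long (bond order 0.71), C8-O7 is 1.96 Å long (0.42).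

How high is the barrier? In the calculation we find a barrier of 15.2 kcal/mol above the minimum at the reactant end of the path, in electronic energy at ωB97M-V/def2-TZVP//B3LYP-D3(BJ)/def2-SVP in the gas phase. The path's own energies give a barrier of 10.5 kcal/mol above the minimum at the reactant end of the path, in electronic energy at B3LYP-D3(BJ)/def2-SVP in the gas phase. The blind forecast of 29.0 kcal/mol for the barrier in electronic energy above the minimum at the reactant end of the path at B3LYP-D3(BJ)/def2-SVP in the gas phase came out 18.5 kcal/mol too high.

Now the position of the saddle point: the blind forecast that the transition state would be central does not hold: judged by how far the bond changes have come at the transition state, 36% on average (under 40% early, over 60% late), the transition state is early; the per cent of the stretch says where it lies on the way, which is another measure.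

Do C8-O7 and C10-C1 change together or one after the other? The blind forecast that C8-O7 would change before C10-C1 along the path holds: along the path C8-O7 changes before C10-C1. C8-O7 reaches half of its change at 32% of the stretch of the path in which the bonds change, and C10-C1 reaches half of its change at 55% of that stretch.

How many stages does the path have? The blind forecast that the path would run in one stage holds: along the path the bonds change in one stage.

We turn back to C10-C1 and C8-O7 beyond the saddle point: 95% into the stretch of the path in which the bonds change, the electronic energy at B3LYP-D3(BJ)/def2-SVP in the gas phase stands at 21.6 kcal/mol below the minimum at the reactant end of the path; C10-C1 is 2.37 Å long (bond order 0.09), C8-O7 is 2.40 Å long (0.02). At 95% of that stretch the path is not yet at its end: the energy there lies 27.3 kcal/mol above the minimum at the product end of the path. Overall the step has a -48.9 kcal/mol reaction energy between the minima at the two ends of the path, in electronic energy at B3LYP-D3(BJ)/def2-SVP in the gas phase.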